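Take the reaction as drawn and look at what sits on the reacting atoms: `O=[C:1]=[CH:9]Br.CCO[CH:8]=[CH2:5]>>CCO[C@H:8]1[C:1](=O)[C@@H:9](Br)[CH2:5]1`. As drawn, from left to right, this step is a [2+2] cycloaddition of a ketene with an alkene to a cyclobutanone. What does the left-hand molecule carry? It is bromoketene. C1 is the central carbon of the ketene, doubly bonded to oxygen and doubly bonded to C9, and C9 bears one bromine and one hydrogen. And the right-hand molecule? That is ethyl vinyl ether, with its double bond between C8 and C5. C8 bears the ethoxy group, attached through its oxygen, and one hydrogen. C5 is the methylene end, with two hydrogens.

Which bonds change? Read the labels across the arrow. Two bonds form: C9-C5 joins the bromine-bearing carbon to the methylene end, and C1-C8 joins the central ketene carbon to the ethoxy-bearing carbon. C9-C1 drops to a single bond, and C8-C5 drops to a single bond. What happens to the carbon-oxygen double bond at C1? It is drawn on both sides of the arrow, and the bromine and the ethoxy group also stay on their carbons.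

What is new in the product? You now have a four-membered ring of C1, C9, C5 and C8. C1 is its carbonyl carbon, flanked by C9 with the bromine and C8 with the ethoxy group, and C5 is the ring's methylene. C8 and C9 are drawn as stereocentres. The geometries come from B3LYP-D3(BJ)/def2-SVP; the barriers, electronic energies in the gas phase, count from the separated molecules. This step's barrier is 21.7 kcal/mol at B3LYP-D3(BJ)/def2-SVP and 27.7 kcal/mol at ωB97M-V/def2-TZVP: it moves by +6.0 kcal/mol. The 87 steps of its class computed alike show +5.5 kcal/mol in the median for that change, eight of ten between +4.8 kcal/mol and +6.7 kcal/mol: this step lies inside that span. The barrier at B3LYP-D3(BJ)/def2-SVP with the class's median added came within 1.2 kcal/mol of the barrier at ωB97M-V/def2-TZVP in eight of ten or more of these steps: allow for as much on a next step of the class. For this step too the sum came within the allowance: 27.2 kcal/mol, 0.5 kcal/mol from its barrier at ωB97M-V/def2-TZVP; without the median added the miss is 6.0 kcal/mol; this step is one of the 87 steps counted.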